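Notes to self on the ring closure of `CC(C)CC(C)C(N)=O` to `CC1CC(C)(C)C1(N)O`. The forecaster could see the two structures, the list of bonds that change, and the level and medium that were asked about. It could see no energy, no length and no bond order from the calculation.

What the drawings say, with labels: `CC(C[CH:1](C)C)[C:6](N)=[O:3]>>CC1C[C:1](C)(C)[C:6]1(N)[OH:3]`. C1 carries two methyl groups and the hydrogen H1. C6 is the carbonyl carbon and bears the amino group; O3 is its oxygen. C1-H1 breaks. O3-H1 forms. C1-C6 forms, and that closes a four-membered carbocycle in the product. C6-O3 drops to a single bond. The reacting atoms C1, H1, O3 and C6 make a ring of four atoms at the transition state.

Now the reasoning from the structures alone. The forecaster reasoned that C1 is a plain saturated carbon with nothing to help its hydrogen leave. It thought the amide oxygen would be a weak base for pulling H1 off. The forecaster argued that the product gives up the stabilisation which the amino group lends the carbonyl, and that it takes on a small ring instead. The step should therefore cost a lot of energy overall, in the forecaster's view. The forecaster concluded that the transition state would lie toward the product side, and that the barrier would be very high. For the geometry it expected H1 to be past the midpoint of its journey. The bond from C1 to H1 should then be clearly stretched, and the bond from O3 to H1 should be still somewhat above a normal hydroxyl length.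

On to the calculated saddle point, geometry before energy. At the start the optimised structure has C1-H1 measuring 1.11 Å at the reactant end of the path. At the top of the path the same bond appears as C1-H1 measuring 1.81 Å at the transition state. The forecast of 1.45 Å for C1-H1 is 0.36 Å shorter than the calculated value. The partner bond of the hydrogen comes out as O3-H1 measuring 1.06 Å, to be set beside O3-H1 measuring 0.96 Å at the product end of the path. For this oxygen-hydrogen distance, the blind forecast of 1.25 Å for O3-H1 at the transition state is 0.19 Å longer than the calculated value. The ring-closing contact is C1-C6 measuring 2.42 Å, against C1-C6 measuring 1.60 Å at the product end of the path.

Next question: how far has each bond come in terms of bond order? A convention to note: the bond orders are of Wiberg's kind, in the IAO basis and the charges are IAO charges, at B3LYP-D3(BJ)/def2-SVP. For the hydrogen's old bond, C1-H1 has made 79% of its change in bond order at the transition state. For its new bond, O3-H1 has made 67% of its change in bond order. For the carbon-carbon closure, C1-C6 has made 24% of its change in bond order. Averaged, the three forming and breaking bonds have made 56% of their change in bond order on average. Where does that put the saddle point on the path? The blind forecast that the transition state would be late does not hold: the transition state is central.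

Two side notes on the course of the step: the path has a single stage, and along the path C1-H1 and O3-H1 change together. The charges on the carbon that gives up the hydrogen are -0.07 e on C1 at the reactant end of the path and -0.29 e on C1 at the transition state. On the moving hydrogen the calculation has 0.12 e on H1 at the reactant end of the path and 0.33 e on H1 at the transition state.

Finally the energies. Convention for these: unless something else is named, an energy here is an electronic energy at ωB97M-V/def2-TZVP on geometries from B3LYP-D3(BJ)/def2-SVP in the gas phase, and a barrier is counted from the minimum at the reactant end of the path. End to end, the step has a reaction energy in electronic energy between the minima at the two ends of the path at ωB97M-V/def2-TZVP//B3LYP-D3(BJ)/def2-SVP in the gas phase that comes to 29.2 kcal/mol. The climb to the four-atom ring comes out as an 88.8 kcal/mol barrier in electronic energy above the minimum at the reactant end of the path at ωB97M-V/def2-TZVP//B3LYP-D3(BJ)/def2-SVP in the gas phase. On the height of the climb, the blind forecast of 78.0 kcal/mol for the barrier in electronic energy above the minimum at the reactant end of the path at ωB97M-V/def2-TZVP//B3LYP-D3(BJ)/def2-SVP in the gas phase lies 10.8 kcal/mol under the calculated value.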